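Bromo member: `C/[CH:8]=[CH:7]\Br.Fc1c(F)c(F)c([C:9](=[O:5])[O:1][OH:10])c(F)c1F>>C[C@H:8]1[C@@H:7](Br)[O:10]1.Fc1c(F)c(F)c([C:9]([OH:5])=[O:1])c(F)c1F`. Hydroxymethyl member: `C/[CH:8]=[CH:7]\CO.Fc1c(F)c(F)c([C:9](=[O:5])[O:1][OH:10])c(F)c1F>>C[C@@H:8]1[C@H:7](CO)[O:10]1.Fc1c(F)c(F)c([C:9]([OH:5])=[O:1])c(F)c1F`. As drawn, from left to right, either reaction is an epoxidation of an alkene by a peracid (the Prilezhaev reaction).

The peracid is the same in the bromo member and the hydroxymethyl member: a pentafluorophenyl ring carries C9, C9 bears the carbonyl oxygen O5 and the peroxy oxygen O1, O1 is bonded to O10, and O10 carries H10. The alkene of each member has a double bond between C8 and C7, with a methyl group on C8. The bond changes are the same in both members. C8-O10 and C7-O10 form, O10 comes to bridge the two alkene carbons, and C8-C7 drops to a single bond. O10-O1 breaks, O10-H10 breaks and H10-O5 forms. O1-C9 rises to a double bond, and C9-O5 drops to a single bond. The one group that is changed sits on C7, an atom that gains a bond to O10, and stands cis to the methyl group across the alkene. In the bromo member a bromine atom is bonded directly to C7. In the hydroxymethyl member a carbon bearing a hydroxyl group is bonded to C7. Each member yields an epoxide, a three-membered ring of two carbons and one oxygen, and the second product of both is pentafluorobenzoic acid.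

Two barriers that lie 1.0 kcal/mol or less apart count as too close to call; each structure is the one optimised at B3LYP-D3(BJ)/def2-SVP, whatever the level of its energy; a barrier means, for both members, the height above the separated molecules; every barrier below is an electronic energy in the gas phase. The bromo member's barrier stands at 11.6 kcal/mol and the hydroxymethyl member's at 3.4 kcal/mol at B3LYP-D3(BJ)/def2-SVP; the hydroxymethyl member's is the lower by 8.2 kcal/mol. The bromo member comes to a barrier of 12.6 kcal/mol at B3LYP-D3(BJ)/def2-TZVP, the hydroxymethyl member to one of 5.3 kcal/mol, a gap of 7.3 kcal/mol with the hydroxymethyl member as the lower. The change from B3LYP-D3(BJ)/def2-SVP to B3LYP-D3(BJ)/def2-TZVP moves the bromo member's barrier by +1.0 kcal/mol and the hydroxymethyl member's by +1.9 kcal/mol; the hydroxymethyl member's barrier less the bromo member's makes a gap of -8.2 kcal/mol before the change and of -7.3 kcal/mol after, a move of 0.9 kcal/mol. Among 551 counted pairs that 404 reactions of the class form, the sizes of the moves have these medians: 1.8 kcal/mol for a barrier, 0.5 kcal/mol for a gap; for eight of ten gaps the move is 1.0 kcal/mol or less; counted over the 390 pairs whose gap is called at B3LYP-D3(BJ)/def2-SVP: the same order at B3LYP-D3(BJ)/def2-TZVP in 355, the other order in none, too close to call in 35; this pair is among those counted. When a further pair of the class is taken up, the gap at B3LYP-D3(BJ)/def2-SVP stands for the gap at B3LYP-D3(BJ)/def2-TZVP, give or take 1.0 kcal/mol in eight cases of ten; a barrier by itself moves by 1.8 kcal/mol in the median, at least twice as far as a gap (0.5 kcal/mol); none of these numbers says how accurate either level is. For this pair the gap's move is 0.9 kcal/mol: within the 1.0 kcal/mol of eight in ten; the order of the two holds, with the hydroxymethyl member the lower at B3LYP-D3(BJ)/def2-SVP as at B3LYP-D3(BJ)/def2-TZVP.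

How often such an estimate holds was counted on some computed cases of the class; for further cases it may hold less often.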